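The bonds to make and break in `ClC(Cl)(Cl)[C:7]([O:1][C@H:3](C1CC1)[CH:5]=[CH2:8])=[NH:4]>>ClC(Cl)(Cl)[C:7](=[O:1])[NH:4][CH2:8]/[CH:5]=[CH:3]\C1CC1` are N4-C8, which forms, and O1-C3, which breaks. The step drawn here, read from left to right, is a [3,3]-sigmatropic rearrangement of an allylic imidate to an amide (the Overman type).

I read the structure atom by atom. C7 carries the trichloromethyl group, O1 and N4. O1 is joined to C3. C3 carries the cyclopropyl ring and links to C5. C5 is doubly bonded to the methylene end, C8. That is my whole starting structure.

Now the other bonds. C7-O1 rises to a double bond. N4-C7 drops to a single bond. C3-C5 rises to a double bond. C5-C8 drops to a single bond. The calculation finds a chair at the transition state, with the reacting atoms in a ring of six atoms.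

I write down what is open. How high is the saddle point? From where do I count it? How far does the number move with the level? What does the medium do? Where does the step end?

I need an energy now, so I fix the convention: what follows is electronic energy at ωB97M-V/def2-TZVP on geometries from B3LYP-D3(BJ)/def2-SVP in the gas phase, with each barrier counted from the reactant at its lowest located minimum, wherever nothing else is named. The calculation gives this step a barrier of 35.6 kcal/mol above the reactant at its lowest located minimum, in electronic energy at ωB97M-V/def2-TZVP//B3LYP-D3(BJ)/def2-SVP in the gas phase.

Now I move the starting point. The same saddle point also carries a barrier of 33.0 kcal/mol above the minimum at the reactant end of the path, in electronic energy at ωB97M-V/def2-TZVP//B3LYP-D3(BJ)/def2-SVP in the gas phase.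

Next I keep the geometries and change the level. With the saddle point and the minima on both sides kept as optimised at B3LYP-D3(BJ)/def2-SVP, the barrier in electronic energy above the reactant at its lowest located minimum in the gas phase comes to 29.2 kcal/mol at B3LYP-D3(BJ)/def2-SVP, 27.2 kcal/mol at B3LYP-D3(BJ)/6-31G(d), 34.0 kcal/mol at ωB97X-D/6-311+G(d,p), 35.4 kcal/mol at ωB97X-D/def2-TZVP and 35.6 kcal/mol at ωB97M-V/def2-TZVP.

I take the shifts one at a time. Set against B3LYP-D3(BJ)/def2-SVP, B3LYP-D3(BJ)/6-31G(d)//B3LYP-D3(BJ)/def2-SVP lowers the barrier, counted from the reactant at its lowest located minimum, by 2.0 kcal/mol; both barriers are in electronic energy in the gas phase.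

I go on to the next basis and functional. Set against B3LYP-D3(BJ)/def2-SVP, ωB97X-D/6-311+G(d,p)//B3LYP-D3(BJ)/def2-SVP raises the barrier, counted from the reactant at its lowest located minimum, by 4.8 kcal/mol; both barriers are in electronic energy in the gas phase.

One more comparison of this kind remains. Set against B3LYP-D3(BJ)/def2-SVP, ωB97X-D/def2-TZVP//B3LYP-D3(BJ)/def2-SVP raises the barrier, counted from the reactant at its lowest located minimum, by 6.2 kcal/mol; both barriers are in electronic energy in the gas phase.

Now the medium, one solvent at a time. At B3LYP-D3(BJ)/def2-SVP, in electronic energy, a conductor-like polarizable continuum model of toluene in place of the gas phase lowers the barrier, counted from the reactant at its lowest located minimum, by 1.9 kcal/mol.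

I try the second model for that solvent. At B3LYP-D3(BJ)/def2-SVP, in electronic energy, the SMD (solvation model based on density) continuum model of toluene in place of the gas phase lowers the barrier, counted from the reactant at its lowest located minimum, by 1.6 kcal/mol.

I turn to the other solvent. At B3LYP-D3(BJ)/def2-SVP, in electronic energy, a conductor-like polarizable continuum model of acetonitrile in place of the gas phase lowers the barrier, counted from the reactant at its lowest located minimum, by 3.5 kcal/mol.

Its second model comes next. At B3LYP-D3(BJ)/def2-SVP, in electronic energy, the SMD (solvation model based on density) continuum model of acetonitrile in place of the gas phase lowers the barrier, counted from the reactant at its lowest located minimum, by 3.6 kcal/mol.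

That leaves the end of the path, `O=C(NC/C=C\C1CC1)C(Cl)(Cl)Cl`. The step has a -21.5 kcal/mol reaction energy between the minima at the two ends of the path, in electronic energy at B3LYP-D3(BJ)/def2-SVP in the gas phase. It also has a -17.0 kcal/mol reaction energy between the minima at the two ends of the path, in electronic energy at ωB97M-V/def2-TZVP//B3LYP-D3(BJ)/def2-SVP in the gas phase.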